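What exactly comes apart in this ring, and where do its atoms end up? Start from the drawing, `CC(=O)[C:6]1=[C:2](C)[O:9][C:10](=[O:3])[C:4]1=[O:7]>>CC(=O)[C:6]([C:2](C)=[O:9])=[C:4]=[O:7].[C-:10]#[O+:3]`. C10 bears the carbonyl oxygen O3 and stands between the ring oxygen O9 and C4; C4 bears the carbonyl oxygen O7; next to these atoms, C2 carries a methyl group and C6 an acetyl group. The step drawn here, read from left to right, is a loss of carbon monoxide from a furan-2,3-dione to an alpha-oxoketene.

The reactant, `CC(=O)[C:6]1=[C:2](C)[O:9][C:10](=[O:3])[C:4]1=[O:7]`, is a five-membered ring with one oxygen atom in it and two adjacent carbonyl carbons. The product side holds two molecules. The small one, `[C-:10]#[O+:3]`, is carbon monoxide, made of C10 and O3, with a formal negative charge on C10 and a formal positive charge on O3. The other, `CC(=O)[C:6](=[C:4]=[O:7])[C:2](C)=[O:9]`, is an open chain: C6 is now joined to the acetyl group, to C2 as the carbonyl carbon of a second acetyl group, and to C4, the ketene carbon that ends in O7.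

Two bonds break, O9-C10 and C10-C4. No pair of atoms that stands apart in the reactant is bonded on the product side. Among atoms already joined, O9-C2 rises to a double bond, C4-C6 rises to a double bond, and C6-C2 drops to a single bond. C10-O3 is drawn double in the reactant and triple in carbon monoxide.

The energies are electronic, in the gas phase; reaction energies are differences between the separate, relaxed molecules of the two sides; the two levels differ in how the energy is computed, not in the structures: the geometries are those of B3LYP-D3(BJ)/def2-SVP. At B3LYP-D3(BJ)/def2-SVP this step's reaction energy is 22.7 kcal/mol; at B3LYP-D3(BJ)/def2-TZVP it is 15.0 kcal/mol, a shift of -7.7 kcal/mol. For this class (350 counted steps), the median shift is -6.6 kcal/mol, with eight of ten between -7.7 kcal/mol and -6.1 kcal/mol; this step, one of those counted, lies at the lower end of that span. As to a further step of the class, the reaction energy at B3LYP-D3(BJ)/def2-TZVP is estimated as the one at B3LYP-D3(BJ)/def2-SVP less 6.6 kcal/mol, usually to within 1.1 kcal/mol, as far as that span reaches from the median; such a margin covers the move from one level to the other and says nothing of the error left at the second. This step by the rule: 22.7 kcal/mol less 6.6 kcal/mol comes to 16.1 kcal/mol, against 15.0 kcal/mol at B3LYP-D3(BJ)/def2-TZVP; the two values lie 1.1 kcal/mol apart, inside the margin.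

How often such an estimate holds was counted on some computed cases of the class; for further cases it may hold less often.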